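`CC(=O)N1[CH2:8][CH:9]=[C:2](c2ccncc2)[CH2:4]1`

A: The ring nitrogen carries an acetyl group and is bonded to C8 and C4. A pyridine ring sits on C2, which is joined to C4 and double-bonded to C9. The step as drawn: `CC(=O)N1[CH2:8][CH:9]=[C:2](c2ccncc2)[CH2:4]1>>CC(=O)n1[cH:8][cH:9][c:2](-c2ccncc2)[cH:4]1.[H][H]`.

B: Which bonds change?

A: H8-C8 and C4-H4 break, and H8-H4 forms. C8-C9 and C2-C4 rise to double bonds, and C9-C2 drops to a single bond.

A: The step drawn here, read from left to right, is a loss of dihydrogen from a five-membered ring (a 1,4-elimination across the ring).

B: What would one expect from the structures for the height of the barrier?

A: The forecaster reasoned that H8-C8 and C4-H4 were strong bonds breaking in one cyclic transition state. It expected H8-H4 to compensate only partly at the saddle point. The five-membered ring should bring the departing hydrogens close together, but the forecaster thought the ring would flatten less easily. It reasoned that the acetyl group would pull the nitrogen lone pair toward the carbonyl oxygen and weaken the aromatic gain. The pyridine ring was thought to change little across the step.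

B: And the overall energy?

A: The forecaster argued that the aromatic gain would be offset by trading H8-C8 and C4-H4 for H8-H4 and a carbon-carbon pi bond. It expected an endothermic step.

B: Now the calculation.

A: The level is ωB97M-V/def2-TZVP//B3LYP-D3(BJ)/def2-SVP in the gas phase, the energies are given in electronic energy and a barrier is counted from the reactant at its lowest located minimum, unless something else is named. The calculation gives a barrier that comes to 60.4 kcal/mol in electronic energy above the reactant at its lowest located minimum at ωB97M-V/def2-TZVP//B3LYP-D3(BJ)/def2-SVP in the gas phase. The blind forecast of 50.0 kcal/mol for the barrier in electronic energy above the reactant at its lowest located minimum at ωB97M-V/def2-TZVP//B3LYP-D3(BJ)/def2-SVP in the gas phase proved 10.4 kcal/mol too low.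

B: What happens once zero-point energy enters?

A: The saddle point then stands at a barrier that comes to 55.3 kcal/mol in electronic energy with zero-point energy above the reactant at its lowest located minimum at ωB97M-V/def2-TZVP//B3LYP-D3(BJ)/def2-SVP in the gas phase. Next comes a barrier that comes to 54.9 kcal/mol in enthalpy above the reactant at its lowest located minimum at ωB97M-V/def2-TZVP//B3LYP-D3(BJ)/def2-SVP in the gas phase.

B: And free energy?

A: Here the step shows a barrier that comes to 56.0 kcal/mol in free energy (harmonic, 1 atm) above the reactant at its lowest located minimum at ωB97M-V/def2-TZVP//B3LYP-D3(BJ)/def2-SVP in the gas phase.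

B: How are the soft vibrations handled?

A: In the treatment after Grimme, each vibration's entropy lies between that of a harmonic oscillator and that of a free rotor, the softer the vibration the closer to the rotor, while zero-point energy and enthalpy stay harmonic. That treatment yields a barrier that comes to 55.8 kcal/mol in free energy (low modes after Grimme, 1 atm) above the reactant at its lowest located minimum at ωB97M-V/def2-TZVP//B3LYP-D3(BJ)/def2-SVP in the gas phase.

B: And the standard state?

A: The harmonic treatment then yields a barrier that comes to 56.0 kcal/mol in free energy (harmonic, 1 M) above the reactant at its lowest located minimum at ωB97M-V/def2-TZVP//B3LYP-D3(BJ)/def2-SVP in the gas phase. The treatment after Grimme shows a barrier that comes to 55.8 kcal/mol in free energy (low modes after Grimme, 1 M) above the reactant at its lowest located minimum at ωB97M-V/def2-TZVP//B3LYP-D3(BJ)/def2-SVP in the gas phase.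

B: Where does the step lead?

A: The path ends with a 14.4 kcal/mol reaction energy in electronic energy between the minima at the two ends of the path at B3LYP-D3(BJ)/def2-SVP in the gas phase. The step shows a 15.7 kcal/mol reaction energy in electronic energy between the minima at the two ends of the path at ωB97M-V/def2-TZVP//B3LYP-D3(BJ)/def2-SVP in the gas phase. The calculation finds a 17.0 kcal/mol reaction energy in electronic energy between the separate, relaxed molecules of the two sides at ωB97M-V/def2-TZVP//B3LYP-D3(BJ)/def2-SVP in the gas phase. The blind forecast of 8.0 kcal/mol for the reaction energy in electronic energy between the separate, relaxed molecules of the two sides at ωB97M-V/def2-TZVP//B3LYP-D3(BJ)/def2-SVP in the gas phase proved 9.0 kcal/mol too low.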